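Look at the board with me, and read it as you would any drawing: `c1cncc([C:6](/[CH:8]=[CH:7]\[CH3:5])=[O:4])c1>>c1cncc(/[C:6](=[CH:8]/[CH:7]=[CH2:5])[OH:4])c1`. The forecaster reasoned that the cis alkene put the methyl group and the carbonyl oxygen on the same side. The forecaster pictured C5, C7, C8, C6, O4 and H5 closing into a ring, with the hydrogen passing across the pi system in one move.

As drawn, from left to right, this step is a [1,5] sigmatropic shift of hydrogen from a methyl group, cis to the carbonyl group, to the oxygen of an enone or enal, giving a dienol.

What can you read off the drawing alone? On the left H5 sits on C5, and on the right it sits on O4. So H5-C5 breaks and H5-O4 forms. C5-C7 rises to a double bond, and C8-C6 rises to a double bond. C7-C8 drops to a single bond, and C6-O4 drops to a single bond. C5 ends as a terminal methylene, and C6 ends as the enol carbon that bears the pyridyl ring.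

How high should the climb be? The forecaster mistook the methyl group, which is allylic, for an unactivated one, and expected the stretching of a carbon-hydrogen bond on it to be the demanding part. It reasoned that the carbonyl oxygen would be a better hydrogen acceptor than a carbon end, which should lower the barrier. What would the pyridyl ring do? The forecaster thought the ring would conjugate with the developing dienol and would help spread the shifting electron density. The forecaster reasoned that the dienol would lie above the enone in energy. From these points the forecaster guessed one value for the barrier in free energy.

And the transition state? The forecaster expected the carbon-hydrogen bond to be clearly stretched and the oxygen-hydrogen bond to be clearly formed by then, and it guessed a length for each. It judged that the progress of the two bonds would be roughly even. The forecaster concluded that the transition state would be central.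

Now you can turn to the calculation, and you start with the geometry. Take the breaking bond. The path opens with an H5-C5 distance of 1.11 Å at the reactant end of the path, and the saddle point stands at an H5-C5 distance of 1.39 Å at the transition state. The forecast of 1.40 Å for H5-C5 came out 0.01 Å too long, which counts as a hit.

What about the oxygen side? The other end of the path has an H5-O4 distance of 0.97 Å at the product end of the path, and the saddle point has an H5-O4 distance of 1.25 Å at the transition state. The forecast of 1.28 Å for H5-O4 came out 0.03 Å too long, which counts as a hit.

What is the hydrogen doing at that point? The saddle point carries a single imaginary frequency of 1796i cm-1, and H5-O4 makes up 55% of the stretching of the two forming and breaking bonds in the imaginary mode.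

For the next question you need two terms defined: by bond order is meant the Wiberg bond order in the IAO basis, by charge the IAO charge, at B3LYP-D3(BJ)/def2-SVP. How far have the bonds come? The saddle point shows an H5-C5 bond order of 0.44 at the transition state and an H5-O4 bond order of 0.42. Look along the chain as well, where the optimised structure has a C5-C7 bond order of 1.39, a C8-C6 bond order of 1.33 and a C7-C8 bond order of 1.44. The carbonyl end shows a C6-O4 bond order of 1.39. Put as progress, H5-C5 stands at 55% of its change in bond order, and H5-O4 stands at 51% of its change in bond order. On average the two forming and breaking bonds stand at 53% of their change in bond order, with a synchronicity of 0.96 at the transition state. At the transition state, H5-C5 and H5-O4 are about equally far along. The blind forecast that the transition state would be central holds: the transition state is central. Along the path the bonds change in one stage.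

Where does the charge sit? The migrating atom carries 0.15 e on H5 at the reactant end of the path and 0.27 e on H5 at the transition state. The carbon it leaves has -0.40 e on C5 at the reactant end of the path and -0.45 e on C5 at the transition state. The oxygen it reaches has -0.42 e on O4 at the reactant end of the path and -0.43 e on O4 at the transition state.

That leaves the energies. Energies are given in free energy (low modes after Grimme, 1 atm) at ωB97X-D/def2-TZVP//B3LYP-D3(BJ)/def2-SVP in the gas phase and a barrier is counted from the reactant at its lowest located minimum, unless something else is named. What does the whole step cost, end to end? The calculation gives a reaction energy of 10.2 kcal/mol in free energy (low modes after Grimme, 1 atm) between the reactant and the product, each at its lowest located minimum at ωB97X-D/def2-TZVP//B3LYP-D3(BJ)/def2-SVP in the gas phase.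

Does a continuum medium change the climb? At B3LYP-D3(BJ)/def2-SVP, in electronic energy, the SMD (solvation model based on density) continuum model of acetonitrile in place of the gas phase moves the barrier, counted from the reactant at its lowest located minimum, by 0.4 kcal/mol: the two values count as about the same. For the other medium, at B3LYP-D3(BJ)/def2-SVP, in electronic energy, the SMD (solvation model based on density) continuum model of toluene in place of the gas phase moves the barrier, counted from the reactant at its lowest located minimum, by 0.4 kcal/mol: the two values count as about the same.

And how high is the barrier from one level to the next? The barrier in free energy (low modes after Grimme, 1 atm) above the reactant at its lowest located minimum in the gas phase, always with the saddle point and the minima on both sides as optimised at B3LYP-D3(BJ)/def2-SVP, comes to 26.1 kcal/mol at B3LYP-D3(BJ)/def2-SVP, 29.8 kcal/mol at B3LYP-D3(BJ)/6-31G(d), 27.3 kcal/mol at B3LYP-D3(BJ)/def2-TZVP, 28.2 kcal/mol at M06-2X/def2-TZVP and 29.5 kcal/mol at ωB97X-D/def2-TZVP. The blind forecast of 33.0 kcal/mol for the barrier in free energy (low modes after Grimme, 1 atm) above the reactant at its lowest located minimum at ωB97X-D/def2-TZVP//B3LYP-D3(BJ)/def2-SVP in the gas phase came out 3.5 kcal/mol too high.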